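`[H]/N=[C:4]1\[N:7]=[CH:5]C[C:1]1=C`

Four atoms, C1, C4, N7 and C5, make up the ring in which the bonds change at the saddle point of this step: `[H]/N=[C:4]1\[N:7]=[CH:5]C[C:1]1=C>>C=[C:1]1C[CH:5]1[N:7]=[C:4]=N`. The class of this step gathers steps that start from one molecule, drawn from two public data sets and recomputed at one level, in each of which, as here, a carbon-carbon bond forms, a carbon-carbon bond breaks, a carbon-nitrogen single bond becomes a double bond and a carbon-nitrogen double bond becomes a single bond. For the class it counts which bonds change and which of them share an atom, nothing else in the molecule; no member has more than 10 non-hydrogen atoms. The reactant is a five-membered ring of four carbons and one nitrogen. C4 is a ring carbon bonded to C1 and N7, and outside the ring it carries a double bond to a nitrogen that bears one hydrogen. N7 has no hydrogen; it is singly bonded to C4 and doubly bonded to C5. C5 bears one hydrogen and is joined to the ring's methylene carbon, the one unlabelled ring atom. That methylene carbon links C5 to C1, and C1 carries an exocyclic methylene group. C1-C5 forms across the ring, and C4-C1 breaks. C4-N7 rises to a double bond, and C5-N7 drops to a single bond. The product is a methylenecyclopropane: C1, C5 and the methylene carbon between them now close a three-membered ring. C5 bears one hydrogen and, outside that ring, N7. C4 now stands in an open chain as the centre of a carbodiimide, doubly bonded to N7 on one side and to the nitrogen with its hydrogen on the other. Measured from the minimum at the reactant end of the path, the two barriers share one level, B3LYP-D3(BJ)/def2-SVP, which also gave geometries and harmonic frequencies; the gas counts as ideal, 1 atm, 298.15 K; in this class one molecule passes through the saddle point. Zero-point energy, thermal enthalpy and entropy all change on the way up; the first two changes, and minus the temperature times the third, make the electronic barrier a free energy of activation. -3.5 kcal/mol: that is the correction of this step, whose barrier is 92.6 kcal/mol in electronic energy and 89.1 kcal/mol in free energy. The entropy term alone comes to -0.4 kcal/mol: a single molecule keeps its translation and nearly all its rotation on the way to the saddle point. 139 steps counted for the class: a median correction of -2.2 kcal/mol, four in five between -4.0 kcal/mol and -0.6 kcal/mol; this step's correction lies inside that range. The rule to carry over: electronic barrier less 2.2 kcal/mol gives the barrier in free energy, within 1.8 kcal/mol for at least four in five counted steps. On this step the rule predicts 90.4 kcal/mol, the calculation finds 89.1 kcal/mol, 1.3 kcal/mol away, inside the margin.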